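How far along its path does the saddle point of this ketene and aldehyde step lie, and does that go with its class?

Begin at the reactant end of the path, before any bond has started to change. The reaction as drawn is `O=[C:7]=[CH:8]F.N#Cc1cccc([CH:9]=[O:3])c1>>N#Cc1cccc([C@@H:9]2[C@@H:8](F)[C:7](=O)[O:3]2)c1`. The step drawn here, read from left to right, is a [2+2] cycloaddition of a ketene with a carbonyl compound to a beta-lactone.

At the reactant end there are two separate molecules. The ketene is `O=[C:7]=[CH:8]F`. Its central carbon, C7, is bonded to two atoms: its own carbonyl oxygen and C8. C8 carries one fluorine and one hydrogen, and so the fluorine sits directly on a reacting carbon. The carbonyl compound is an aldehyde, `N#Cc1cccc([CH:9]=[O:3])c1`. Its carbon C9 carries one hydrogen and a benzene ring, and O3 is the aldehyde oxygen, bonded to C9 alone. That benzene ring bears a cyano group meta to C9, with one ring carbon between the two points of attachment.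

Now read across the arrow. C8-C9 forms, and this new bond joins the fluorine-bearing carbon of the ketene to the aldehyde carbon. C7-O3 forms, and this new bond joins the central ketene carbon to the aldehyde oxygen. C8-C7 drops to a single bond. C9-O3 drops to a single bond. Nothing leaves, and every atom of both molecules is still present in the product `N#Cc1cccc([C@@H:9]2[C@@H:8](F)[C:7](=O)[O:3]2)c1`.

Count the neighbours of each reacting atom as drawn. C8 goes from three neighbours to four, C9 from three to four, C7 from two to three, and O3 from one to two. The atoms C9, C8, C7 and O3 now close a four-membered ring, with O3 as the ring oxygen and C7 as the ring carbonyl carbon. C7 keeps its outer oxygen. C8 keeps its fluorine and its hydrogen. C9 keeps its hydrogen and the benzene ring. The two neighbouring ring carbons therefore carry the fluorine and the aryl group, one each, and the drawn product defines both carbons as stereocentres. The cyano group stays on the benzene ring, and none of its bonds appears among the changes.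

A bond's progress is the share made of its change in Wiberg bond order from end to end of the path; the energies, electronic, in the gas phase, at B3LYP-D3(BJ)/def2-SVP, count from the complex of the two partners. The step has a barrier of 13.7 kcal/mol and a reaction energy of -32.2 kcal/mol. The saddle point has C8-C9 at 2.57 Å (bond order 0.18) and C7-O3 at 1.76 Å (bond order 0.44). At the saddle point the two forming bonds have come 30% of their way on the mean; its class, 342 steps computed alike, has a median of 34%, with eight of ten from 29% to 41%: this step lies at the lower edge of that span, within a point of its end. Halved at the median of their reaction energies, -30.7 kcal/mol, these steps show a median of 32% at the saddle points of the more downhill half and of 36% in the other half: 4 points apart, the more downhill half the less far along, but step by step the tie is weak (a correlation of +0.33 between reaction energy and progress; under +0.50): in this class the two halves do not part clearly; this step is of the more downhill half. Three classes computed alike, in the order of their median reaction energies, each with that median and with the median of how far the bonds have come at its saddle points: 405 steps of the kind a 1,3-dipolar cycloaddition of a sulfine (a thiocarbonyl oxide) to an alkyne: -57.5 kcal/mol, 30%; this step's own class, 342 steps: -30.7 kcal/mol, 34%; 409 steps of the kind a retro-hetero-Diels-Alder loss of carbon dioxide from a 3,6-dihydro-2-pyranone to a diene: -0.4 kcal/mol, 53%. Eight of ten or more of the steps of this step's class keep within 7 points of its median; allow for as much on a next step of the class. At the more reliable ωB97M-V/def2-TZVP the median reaction energy for the 1,3-dipolar cycloaddition of a sulfine to an alkyne would be about -50 kcal/mol in place of -57.5 kcal/mol.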